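`C[Si](C)(C)C/C=[C:3]1/[CH2:4][C:9](=O)[O:2]1>>C[Si](C)(C)CC=[C:3]=[CH2:4].O=[C:9]=[O:2]`

`O=[C:9]1[CH2:4]/[C:3](=C/OC(F)(F)F)[O:2]1>>O=[C:9]=[O:2].FC(F)(F)OC=[C:3]=[CH2:4]`

Taken from left to right as drawn, each of the two reactions is a loss of carbon dioxide from a 4-alkylidene beta-lactone to an allene.

The four-membered ring is the same in both reactions, in the (trimethylsilyl)methyl member and in the trifluoromethoxy member: C3, C4, C9 and O2 make up the ring, C9 carries the carbonyl oxygen, C4 is a methylene, and C3 carries an exocyclic double bond to a carbon with one hydrogen. One molecule stands on the left-hand side of each reaction. Two stand on the right-hand side: carbon dioxide, made of C9, O2 and the carbonyl oxygen, and an allene with C3 as its middle carbon and C4 as its methylene end. C4-C9 breaks and O2-C3 breaks, so the ring is gone. C3-C4 rises to a double bond, and C9-O2 rises to a double bond. The one group that changes hangs on the exocyclic carbon: a (trimethylsilyl)methyl group in the (trimethylsilyl)methyl member, a trifluoromethoxy group in the trifluoromethoxy member. On the left-hand side this carbon is bonded to C3, which puts the group next to C3 and on none of the atoms whose bonds change. On the right-hand side the group stands on the allene end opposite C4.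

Lower means further towards the negative; at 1.0 kcal/mol or less apart, two reaction energies are too close to call; only the level changes; the reaction energies stay electronic and in the gas phase; both reaction energies are defined alike: the difference between the separate, relaxed molecules of the two sides, with the left-hand side subtracted; the four numbers rest on the structures optimised at B3LYP-D3(BJ)/def2-SVP.

The reaction energies at B3LYP-D3(BJ)/def2-SVP are 2.3 kcal/mol (the (trimethylsilyl)methyl member) and -0.3 kcal/mol (the trifluoromethoxy member); the trifluoromethoxy member's reaction energy is the lower of the two, by 2.6 kcal/mol.

For the reaction energy at ωB97M-V/def2-TZVP the calculation returns 2.5 kcal/mol for the (trimethylsilyl)methyl member and 0.4 kcal/mol for the trifluoromethoxy member: the trifluoromethoxy member is lower in reaction energy by 2.1 kcal/mol.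

Subtracting the (trimethylsilyl)methyl member's reaction energy from the trifluoromethoxy member's gives the energy of a formal exchange: the trifluoromethoxy member's reaction forwards, the (trimethylsilyl)methyl member's backwards.

Between B3LYP-D3(BJ)/def2-SVP and ωB97M-V/def2-TZVP the shifts in reaction energy are +0.2 kcal/mol for the (trimethylsilyl)methyl member, +0.7 kcal/mol for the trifluoromethoxy member: the difference goes from -2.6 kcal/mol to -2.1 kcal/mol, a change of 0.5 kcal/mol.

In this class, where 59 pairs of 50 reactions are counted, this change of level shifts a reaction energy by 0.3 kcal/mol and the difference within a pair by 0.4 kcal/mol, median sizes; in eight pairs out of ten the difference changes by at most 1.0 kcal/mol; 34 pairs can be ranked at B3LYP-D3(BJ)/def2-SVP, and at ωB97M-V/def2-TZVP the ranking is unchanged in 30, reversed in none and lost, as too close, in 4; this pair is one of the pairs counted for the class.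

For a pair of the class that was not counted, carry the difference at B3LYP-D3(BJ)/def2-SVP over unchanged; eight times out of ten the difference at ωB97M-V/def2-TZVP lies within 1.0 kcal/mol of that; in 30 of the 34 ranked pairs the lower member stays the same; in this class one reaction energy alone shifts no more than a difference changes: 0.3 kcal/mol against 0.4 kcal/mol in the median; whether either level is right in itself, these counts do not say.

This pair: a change of 0.5 kcal/mol in the difference, within the 1.0 kcal/mol that covers eight pairs in ten; the trifluoromethoxy member stays the lower member, at B3LYP-D3(BJ)/def2-SVP and at ωB97M-V/def2-TZVP.

How often such an estimate holds was counted on some computed cases of the class; for further cases it may hold less often.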